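Which bonds change in this step, and what can I say about its barrier: `CCO[C:8](=O)[O:4]/[CH:6]=[CH:1]\[CH:7]=[N:3]\C>>CCO[C:8](=O)[N:3](C)/[CH:7]=[CH:1]\[CH:6]=[O:4]`?

The step drawn here, read from left to right, is a 1,5-shift of an acyl group from oxygen to nitrogen.

Start with the groups on the reacting atoms. In the reactant, C8 is the carbonyl carbon of an ethyl carbonate: it carries a carbonyl oxygen and an ethoxy group, and O4 links it to C6. C6 bears one hydrogen and is double-bonded to C1, with O4 and C7 drawn cis across that bond. C1 bears one hydrogen and is joined to C7. C7, with one hydrogen of its own, is double-bonded to N3, an imine nitrogen carrying a methyl group.

Now the changes. N3-C8 forms as a new bond and O4-C8 breaks. C7-C1 rises to a double bond, and C6-O4 rises to a double bond. N3-C7 drops to a single bond, and C1-C6 drops to a single bond. The product is a carbamate and an aldehyde in one molecule: N3 carries the methyl group, C8 and C7, and C6 is the aldehyde carbon, with O4 as its carbonyl oxygen.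

The zero of every barrier is the reactant at its lowest located minimum; every structure stays as optimised in the gas phase; a solvent model changes the energy alone; every barrier here is an electronic energy at B3LYP-D3(BJ)/def2-SVP. This step has a barrier of 14.0 kcal/mol in the gas phase and one of 11.4 kcal/mol in a conductor-like polarizable continuum model of acetonitrile: the change of medium shifts the barrier by -2.6 kcal/mol. Across the 155 steps counted in this class, the shift of the barrier has -1.8 kcal/mol as its median and -2.9 kcal/mol to -0.5 kcal/mol as the span of eight in ten; this step is one of the counted; it lies within that span. With a further step of the class in view, take 1.8 kcal/mol off its barrier in the gas phase to estimate the one in the conductor-like model of acetonitrile, in most cases within 1.3 kcal/mol (so far does the span reach from its median); the margin takes up the spread of the shift: how near a continuum model comes to a real solvent is another matter; more than half of the median shift is margin here (1.3 kcal/mol of 1.8 kcal/mol): the direction carries to a further step, the size much less so. For the step at hand, 14.0 kcal/mol less 1.8 kcal/mol gives 12.2 kcal/mol, and the calculation in the conductor-like model of acetonitrile has 11.4 kcal/mol; the two lie 0.8 kcal/mol apart, inside the margin; the barrier in the gas phase, left as it is, lies 2.6 kcal/mol from the value computed in the conductor-like model of acetonitrile.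

How often such an estimate holds was counted on some computed cases of the class; for further cases it may hold less often.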